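Look first at what sits on the reacting atoms. The diene `[CH2:4]=[CH:1]/[CH:9]=[CH:3]/OC` carries a methoxy group on its end carbon C3, while its other end, C4, is a plain methylene. In the alkene `[CH2:6]=[C:8](C)[N+](=O)[O-]`, C8 bears both a methyl and a nitro group, and C6 is again a plain methylene. What has to happen? C4-C6 forms and C3-C8 forms, which closes the ring of `CO[C@H:3]1[CH:9]=[CH:1][CH2:4][CH2:6][C@:8]1(C)[N+](=O)[O-]`. C1-C9 rises to a double bond. C4-C1, C9-C3 and C6-C8 each drop to a single bond. At the transition state the reacting atoms make a ring of six, and the path treated here is the exo one.

How high should the climb be? The forecaster reasoned that the methoxy group feeds electron density into the diene and that the nitro group pulls density out of its alkene. It reasoned that such a pairing should put the barrier below that of a pair without these groups. For the reaction energy, the forecaster expected the usual release from trading two pi bonds for two sigma bonds. It thought that this release would be reduced by the new quaternary centre at C8 and by the loss of conjugation in both partners.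

Now you need a convention: barriers are counted from the separated molecules; unless something else is named they are given in electronic energy, in the gas phase, at ωB97M-V/def2-TZVP//B3LYP-D3(BJ)/def2-SVP. For this saddle point the calculation gives a 13.6 kcal/mol barrier in electronic energy above the separated molecules at ωB97M-V/def2-TZVP//B3LYP-D3(BJ)/def2-SVP in the gas phase. On the height of the climb, the blind forecast of 17.5 kcal/mol for the barrier in electronic energy above the separated molecules at ωB97M-V/def2-TZVP//B3LYP-D3(BJ)/def2-SVP in the gas phase was 3.9 kcal/mol too high. The overall change is a reaction energy in electronic energy between the separate, relaxed molecules of the two sides at ωB97M-V/def2-TZVP//B3LYP-D3(BJ)/def2-SVP in the gas phase that comes to -44.0 kcal/mol. The blind forecast of -36.0 kcal/mol for the reaction energy in electronic energy between the separate, relaxed molecules of the two sides at ωB97M-V/def2-TZVP//B3LYP-D3(BJ)/def2-SVP in the gas phase was 8.0 kcal/mol too high.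

From where else can you count? The two partners form a complex on the way to the saddle point, and with that as the zero you get a 16.4 kcal/mol barrier in electronic energy above the complex of the two partners at ωB97M-V/def2-TZVP//B3LYP-D3(BJ)/def2-SVP in the gas phase.

What do other levels say on the same geometries? Set side by side, on the geometries optimised at B3LYP-D3(BJ)/def2-SVP, the saddle point's and those of the minima on both sides, the barrier in electronic energy above the separated molecules in the gas phase comes to 4.0 kcal/mol at B3LYP-D3(BJ)/def2-SVP, 13.6 kcal/mol at B3LYP/6-31G(d), 3.3 kcal/mol at B3LYP-D3(BJ)/6-31G(d), 7.6 kcal/mol at M06-2X/6-31G(d) and 13.6 kcal/mol at ωB97M-V/def2-TZVP. Against the geometry's own level, going from B3LYP-D3(BJ)/def2-SVP to B3LYP/6-31G(d)//B3LYP-D3(BJ)/def2-SVP, in electronic energy in the gas phase, raises the barrier, counted from the separated molecules, by 9.6 kcal/mol. Next, going from B3LYP-D3(BJ)/def2-SVP to B3LYP-D3(BJ)/6-31G(d)//B3LYP-D3(BJ)/def2-SVP, in electronic energy in the gas phase, moves the barrier, counted from the separated molecules, by 0.6 kcal/mol, which counts as about the same. With the third functional, going from B3LYP-D3(BJ)/def2-SVP to M06-2X/6-31G(d)//B3LYP-D3(BJ)/def2-SVP, in electronic energy in the gas phase, raises the barrier, counted from the separated molecules, by 3.7 kcal/mol.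

And a surrounding medium? For acetonitrile, going from the gas phase to the SMD (solvation model based on density) continuum model of acetonitrile at B3LYP-D3(BJ)/def2-SVP, in electronic energy, moves the barrier, counted from the separated molecules, by 0.4 kcal/mol, which counts as about the same. For toluene, going from the gas phase to the SMD (solvation model based on density) continuum model of toluene at B3LYP-D3(BJ)/def2-SVP, in electronic energy, moves the barrier, counted from the separated molecules, by 0.5 kcal/mol, which counts as about the same.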